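Start with the groups around the ring, and keep the reaction as drawn in front of you: `O=[C:3]1[CH2:4][C:7](c2cccnc2)=[C:2](C(F)(F)F)[CH2:8][O:1]1>>O=[C:3]=[O:1].FC(F)(F)[C:2]([C:7](c1cccnc1)=[CH2:4])=[CH2:8]`. What sits where? C3 is the carbonyl carbon of a cyclic ester: it carries the carbonyl oxygen and is bonded to the ring oxygen O1 and to the methylene carbon C4. O1 is also bonded to a second methylene carbon, C8. The two remaining ring atoms, C7 and C2, share the one carbon-carbon double bond of the ring. C7 bears the pyridyl group and is bonded to C4; C2 bears the trifluoromethyl group and is bonded to C8. Count round O1, C3, C4, C7, C2 and C8, and you have a six-membered ring in which the C7-C2 double bond stands opposite O1-C3.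

Now read the right-hand side. What do you find there? Carbon dioxide, `O=[C:3]=[O:1]`, and the diene `[CH2:4]=[C:7]([C:2](=[CH2:8])C(F)(F)F)c1cccnc1`, and neither of them holds the old ring. Which atoms make up the carbon dioxide? C3, its carbonyl oxygen and O1. That fragment has to come away from the carbon chain, so two bonds must break: C4-C3 and C8-O1. What becomes of the chain that stays behind? It runs C4, C7, C2, C8, and its bonds are redrawn: C4-C7 rises to a double bond, C2-C8 rises to a double bond, and C7-C2 drops to a single bond. O1-C3 rises to a double bond as well, which gives C3 two double bonds to oxygen. C4 and C8 become the two methylene ends of the diene, while the pyridyl group stays on C7 and the trifluoromethyl group stays on C2. That makes six bonds in all, two breaking and four changing order, and all six change in the same step, across one saddle point.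

How high does that saddle point stand? Energies are electronic, at B3LYP-D3(BJ)/def2-SVP; the barrier is counted from the minimum at the reactant end of the path; each number in a solvent rests on single points at the gas-phase geometries and is set against the gas phase; 0.5 kcal/mol or less counts as about the same. The calculation gives this step a barrier of 37.6 kcal/mol in the gas phase. For acetonitrile, the conductor-like model lowers the barrier by 0.4 kcal/mol; SMD raises it by 0.3 kcal/mol: both count as about the same as in the gas phase. For toluene, the conductor-like model lowers the barrier by 0.2 kcal/mol; SMD raises it by 0.4 kcal/mol: both count as about the same as in the gas phase. Between the two solvents in the conductor-like model the barrier differs by 0.2 kcal/mol, which counts as about the same. By charge is meant the IAO charge. The labelled atoms are O1, C3, C4, C7, C2 and C8, the ring atoms as drawn, and at them C4-C3 and C8-O1 break, C4-C7, C2-C8 and O1-C3 rise to double bonds, and C7-C2 drops to a single bond. At the transition state the labelled atoms bear 0.23 e more charge, signs aside, than at the reactant end of the path. In every 100 steps computed alike whose labelled atoms bear over 0.10 e more charge, signs aside, at the transition state, acetonitrile in the conductor-like model lowers the barrier in 62, raises it in 17 and leaves it about the same in 21: this step belongs to the 21 with about the same barrier; in SMD acetonitrile leaves this step's barrier about the same.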